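Start with what hangs on the reacting atoms. In the carbodiimide `COC(OC)[N:6]=[C:4]=[N:8]C`, C4 is the central carbon; N8 carries a methyl group, and N6 carries a carbon with two methoxy groups and one hydrogen. In acetic acid `C[C:1](=[O:9])[OH:7]`, C1 has the carbonyl oxygen O9 and the hydroxyl oxygen O7, and O7 bears H7. The product side is one molecule, `COC(OC)/[N:6]=[C:4](/[NH:8]C)[O:9][C:1](C)=[O:7]`.

As drawn, from left to right, this step is an addition of a carboxylic acid to a carbodiimide over a ring of six, giving the O-acylisourea.

Two bonds are new on the product side, and both join the two molecules. N8-H7 forms: H7 ends up on N8, the nitrogen with the methyl group, and N6 bears no hydrogen on the product side. C4-O9 forms as well: of the two oxygens of the acid, the carbonyl oxygen O9 is the one that bonds to the central carbon. One bond is gone, O7-H7. Three drawn bonds change their order in the same step. N8-C4 drops to a single bond. At the acid carbon, O9-C1 drops to a single bond and C1-O7 rises to a double bond. On the product side O7 is the carbonyl oxygen, and O9 is the link between C1 and C4, with the acetyl group on one side of it and the new central carbon on the other.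

Throughout this class two molecules become one; each reaction energy is the difference between the separate, relaxed molecules of the two sides: what the product side has, less what the reactant side has; the geometries, the harmonic frequencies and the energies all come from one level, B3LYP-D3(BJ)/def2-SVP in the gas phase. This step's reaction energy: -21.7 kcal/mol in electronic energy, -19.1 kcal/mol with zero-point energy; the correction is +2.6 kcal/mol. Every vibration keeps some energy even at absolute zero, its zero-point energy; one molecule made from two has more vibrations than the two had together. Across all classes, over 22,029 computed steps in which two molecules become one (none larger than 28 non-hydrogen atoms), the corrections have their median at +4.5 kcal/mol; +3.4 kcal/mol to +5.6 kcal/mol holds four in five; a step of an unknown class can go by this: add 4.5 kcal/mol to its electronic reaction energy, give or take 1.1 kcal/mol. That margin comes from the classes counted, most of them cycloadditions, and holds less often outside them. In this class by itself 49 steps are counted: a median correction of +2.6 kcal/mol, with four in five from +2.4 kcal/mol to +2.9 kcal/mol; the step told here stands inside that range. On a further step of the class the estimate of the reaction energy with zero-point energy is its electronic reaction energy plus 2.6 kcal/mol, give or take 0.3 kcal/mol, that range's farthest reach from its median; it is the correction's spread that the margin measures: how accurate the reaction energy is at this level is another matter. Worked on this step, the rule by the count of molecules gives -17.2 kcal/mol; computed: -19.1 kcal/mol; 1.9 kcal/mol apart, outside the count's margin of 1.1 kcal/mol. The class's rule on this step: -21.7 kcal/mol plus 2.6 kcal/mol gives -19.1 kcal/mol, which is the computed value to the tenth; of the two the class's rule lands nearer.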